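`[cH:8]1[cH:5][n:4][n:11][cH:10][n:2]1.C[C:9](C(F)(F)F)=[CH2:6]>>C[C@@:9]1(C(F)(F)F)[C@@H:5]2[CH:8]=[N:2][C@@H:10]([N:11]=[N:4]2)[CH2:6]1`

`[cH:8]1[cH:5][n:4][n:11][cH:10][n:2]1.C[C:9](C)=[CH2:6]>>C[C:9]1(C)[C@H:5]2[CH:8]=[N:2][C@H:10]([N:11]=[N:4]2)[CH2:6]1`

One class holds both reactions shown: taken from left to right as drawn, either one is a Diels-Alder reaction of an azine with an alkene or allene.

In both the trifluoromethyl member and the methyl member, the left-hand side holds the same six-membered ring with three nitrogen atoms, running C8, C5, N4, N11, C10, N2, beside an alkene whose double bond joins the methylene carbon C6 to C9, and C9 bears a methyl group. The right-hand side of each is one bicyclic molecule. Two bonds form, C5-C9 and C10-C6. C5 and C10 are the bridgeheads of this bicycle, linked by three bridges of two atoms each: C8 and N2, N4 and N11, C9 and C6. No connection between atoms of the left-hand side is gone; what is lost is multiple bonding. C9-C6 drops to a single bond. In the ring, C5-N4, N11-C10, C8-C5 and C10-N2 each drops to a single bond, and N4-N11 and C8-N2 each rises to a double bond. The one group that is changed stands on C9: the trifluoromethyl member carries a trifluoromethyl group there, the methyl member a second methyl group. On the left-hand side this group stands on an alkene carbon, an atom of the C9-C6 double bond. On the right-hand side it stands on that same atom, bonded now to C5 and C6, next to the bridgehead C5.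

Two reaction energies within 1.0 kcal/mol of each other are too close to call; otherwise the more negative one is named as the lower; only the medium changes; the reaction energies stay electronic and at B3LYP-D3(BJ)/def2-SVP; the four numbers rest on the structures optimised in the gas phase; right-hand side less left-hand side, taken between the separate, relaxed molecules of the two sides: that is either member's reaction energy. The reaction energies in the gas phase are -15.2 kcal/mol (the trifluoromethyl member) and -13.7 kcal/mol (the methyl member), so that the trifluoromethyl member lies 1.5 kcal/mol lower. The trifluoromethyl member has a reaction energy of -14.3 kcal/mol in a conductor-like polarizable continuum model of toluene, the methyl member one of -13.2 kcal/mol, so that the trifluoromethyl member lies 1.1 kcal/mol lower. On paper, the methyl member's reaction forwards and the trifluoromethyl member's backwards add up to an exchange, whose energy is the methyl member's reaction energy less the trifluoromethyl member's. Between the gas phase and the conductor-like model of toluene the shifts in reaction energy are +0.9 kcal/mol for the trifluoromethyl member, +0.5 kcal/mol for the methyl member; the difference reads +1.5 kcal/mol in the gas phase and +1.1 kcal/mol in the conductor-like model of toluene and so changes by 0.4 kcal/mol. For 319 counted pairs from 277 reactions of the class, 0.4 kcal/mol is the median size of a difference's change, 0.9 kcal/mol that of a reaction energy's shift; in eight pairs out of ten the change is 0.7 kcal/mol or less; a lower member is named in the gas phase in 233 pairs; in the conductor-like model of toluene that member stays lower in 217, gives way in none, and the call is too close in 16; this pair was itself counted for the class. For a pair of the class that was not counted, the difference in the conductor-like model of toluene can be put equal to the one in the gas phase, a rule that is off by 0.7 kcal/mol or less eight times out of ten; the ranking is kept in 217 of 233 ranked pairs; single reaction energies are shifted at least twice as much, 0.9 kcal/mol against 0.4 kcal/mol in the median; the 0.7 kcal/mol reflects how the differences scatter, not how accurate the continuum model is. Carried over unchanged, this pair's difference would be off by 0.4 kcal/mol, within the 0.7 kcal/mol allowed; the ranking is the same both times: the trifluoromethyl member lies lower in the gas phase and in the conductor-like model of toluene.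

How often such an estimate holds was counted on some computed cases of the class; for further cases it may hold less often.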